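`COC(OC)[CH2:4][OH:5].C1CC1[N:3]=[CH2:1]`

We start at the board with what is drawn. C4 carries the hydroxyl group O5-H5 and the hydrogen H4, and its neighbour is a carbon bearing two methoxy groups. N3 carries a cyclopropyl ring and is double-bonded to C1, a methylene end. We write the whole step across the board as `COC(OC)[CH2:4][OH:5].C1CC1[N:3]=[CH2:1]>>COC(OC)[CH:4]=[O:5].C1CC1[NH:3][CH3:1]`.

The step drawn here, read from left to right, is an uncatalysed transfer of two hydrogens from an alcohol to an imine.

Two bonds form, H4-C1 and H5-N3, and two break, H4-C4 and O5-H5. As drawn, C4-O5 rises to a double bond and C1-N3 drops to a single bond.

Before any numbers, let us look at what a forecaster made of the structures alone. The forecaster reasoned that two bonds to hydrogen must break at once. It reasoned that the alcohol was a poor hydride donor. The forecaster argued that the dimethoxymethyl group should pull electron density away from C4 and should make H4 less willing to leave. The cyclopropyl group on N3 should make N3 a decent proton acceptor, but it should also add a little to the cost of disrupting the imine. For the overall energy, the forecaster reasoned that reducing the imine would release more energy than oxidising the alcohol would cost, and it expected a step that runs downhill. The acetal carbon next to the new carbonyl should destabilise the aldehyde. Conjugation with the cyclopropyl group should stabilise the imine, and both effects should trim the gain.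

Now we need a convention for the energies. The setting, unless another is named: electronic energy, ωB97M-V/def2-TZVP//B3LYP-D3(BJ)/def2-SVP, the gas phase, with a barrier measured from the separated molecules.

The calculation finds a barrier that comes to 32.3 kcal/mol above the separated molecules, in electronic energy at ωB97M-V/def2-TZVP//B3LYP-D3(BJ)/def2-SVP in the gas phase.

The blind forecast of 34.0 kcal/mol for the barrier in electronic energy above the separated molecules at ωB97M-V/def2-TZVP//B3LYP-D3(BJ)/def2-SVP in the gas phase was 1.7 kcal/mol too high, which counts as a hit.

That is one saddle point, and we can now quote it in several kinds of energy. Zero-point energy is the vibrational energy that a molecule keeps even at absolute zero. Adding that term, we write down a barrier that comes to 30.2 kcal/mol above the separated molecules, in electronic energy with zero-point energy at ωB97M-V/def2-TZVP//B3LYP-D3(BJ)/def2-SVP in the gas phase. Next on the board comes a barrier that comes to 29.6 kcal/mol above the separated molecules, in enthalpy at ωB97M-V/def2-TZVP//B3LYP-D3(BJ)/def2-SVP in the gas phase. The free energy brings a barrier that comes to 42.3 kcal/mol above the separated molecules, in free energy (harmonic, 1 atm) at ωB97M-V/def2-TZVP//B3LYP-D3(BJ)/def2-SVP in the gas phase. Treating the low modes differently, we reach a barrier that comes to 43.5 kcal/mol above the separated molecules, in free energy (low modes after Grimme, 1 atm) at ωB97M-V/def2-TZVP//B3LYP-D3(BJ)/def2-SVP in the gas phase. Changing the standard state then leaves us with a barrier that comes to 41.6 kcal/mol above the separated molecules, in free energy (low modes after Grimme, 1 M) at ωB97M-V/def2-TZVP//B3LYP-D3(BJ)/def2-SVP in the gas phase.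

So far every count has begun at the separated molecules. The two partners can also meet first, and then the count can begin at the complex they form. From there we have a barrier that comes to 40.1 kcal/mol above the complex of the two partners, in electronic energy at ωB97M-V/def2-TZVP//B3LYP-D3(BJ)/def2-SVP in the gas phase. The same start in free energy gives a barrier that comes to 38.3 kcal/mol above the complex of the two partners, in free energy (low modes after Grimme, 1 M) at ωB97M-V/def2-TZVP//B3LYP-D3(BJ)/def2-SVP in the gas phase.

Where does the step lead? The path ends with a reaction energy that comes to 3.7 kcal/mol between the minima at the two ends of the path, in electronic energy at ωB97M-V/def2-TZVP//B3LYP-D3(BJ)/def2-SVP in the gas phase. The smaller basis gives a reaction energy that comes to 4.4 kcal/mol between the minima at the two ends of the path, in electronic energy at B3LYP-D3(BJ)/def2-SVP in the gas phase. The separate molecules show a reaction energy that comes to -1.5 kcal/mol between the separate, relaxed molecules of the two sides, in electronic energy at ωB97M-V/def2-TZVP//B3LYP-D3(BJ)/def2-SVP in the gas phase.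

The blind forecast of -5.0 kcal/mol for the reaction energy in electronic energy between the separate, relaxed molecules of the two sides at ωB97M-V/def2-TZVP//B3LYP-D3(BJ)/def2-SVP in the gas phase was 3.5 kcal/mol too low.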